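Two bonds have to be made in `[CH:7]#[N+:3][CH2-:1].C[C:9](C)=[CH:5]C1CC1>>C[C:9]1(C)[CH:7]=[N:3][CH2:1][C@@H:5]1C1CC1`: C7-C9 and C1-C5 are new, and no bond is drawn as breaking. C1 is the methylene end of the three-atom chain, N3 stands in the middle and C7 is the other end, while C5 carries the cyclopropyl group and C9 the two methyl groups. C9-C5 drops to a single bond. With both new bonds in place, C9, C7, N3, C1 and C5 make up a five-membered ring in the product, with a carbon-nitrogen double bond between C7 and N3. The step drawn here, read from left to right, is a 1,3-dipolar cycloaddition of a nitrile ylide to an alkene.

The saddle point and the minima on both sides are optimised at B3LYP-D3(BJ)/def2-SVP, and every other level is a single point on those geometries. So let us ask our questions. How high is the barrier at the level of the optimisation? What stands at each of the other levels? How much energy lies between the two sides? And how far is each barrier from the one at the geometry's own level?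

We fix the convention now: the level is B3LYP-D3(BJ)/def2-SVP in the gas phase, the energies are given in electronic energy and a barrier is counted from the separated molecules, unless something else is named. The calculation gives a barrier of 8.9 kcal/mol above the separated molecules, in electronic energy at B3LYP-D3(BJ)/def2-SVP in the gas phase. We write the single points beside it, one functional after another. The first entry on the board is a barrier of 15.6 kcal/mol above the separated molecules, in electronic energy at B3LYP/6-31G(d)//B3LYP-D3(BJ)/def2-SVP in the gas phase. Beside it we write a barrier of 7.6 kcal/mol above the separated molecules, in electronic energy at B3LYP-D3(BJ)/6-31G(d)//B3LYP-D3(BJ)/def2-SVP in the gas phase. Then comes a barrier of 10.8 kcal/mol above the separated molecules, in electronic energy at B3LYP-D3(BJ)/def2-TZVP//B3LYP-D3(BJ)/def2-SVP in the gas phase. The second functional opens with a barrier of 8.1 kcal/mol above the separated molecules, in electronic energy at PBE0-D3(BJ)/def2-SVP//B3LYP-D3(BJ)/def2-SVP in the gas phase. The final entry is a barrier of 9.5 kcal/mol above the separated molecules, in electronic energy at PBE0-D3(BJ)/def2-TZVP//B3LYP-D3(BJ)/def2-SVP in the gas phase.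

Now the reaction energies, in the same order of levels, in a column of their own. At the head of the column we write a reaction energy that comes to -67.0 kcal/mol between the separate, relaxed molecules of the two sides, in electronic energy at B3LYP-D3(BJ)/def2-SVP in the gas phase. Next comes a reaction energy that comes to -61.8 kcal/mol between the separate, relaxed molecules of the two sides, in electronic energy at B3LYP/6-31G(d)//B3LYP-D3(BJ)/def2-SVP in the gas phase. The third entry is a reaction energy that comes to -70.2 kcal/mol between the separate, relaxed molecules of the two sides, in electronic energy at B3LYP-D3(BJ)/6-31G(d)//B3LYP-D3(BJ)/def2-SVP in the gas phase. Then we have a reaction energy that comes to -62.2 kcal/mol between the separate, relaxed molecules of the two sides, in electronic energy at B3LYP-D3(BJ)/def2-TZVP//B3LYP-D3(BJ)/def2-SVP in the gas phase. The second functional brings a reaction energy that comes to -76.9 kcal/mol between the separate, relaxed molecules of the two sides, in electronic energy at PBE0-D3(BJ)/def2-SVP//B3LYP-D3(BJ)/def2-SVP in the gas phase. The column closes with a reaction energy that comes to -73.5 kcal/mol between the separate, relaxed molecules of the two sides, in electronic energy at PBE0-D3(BJ)/def2-TZVP//B3LYP-D3(BJ)/def2-SVP in the gas phase.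

We now draw an arrow from the geometry's own level to each single point, in the same order. On the first arrow, going from B3LYP-D3(BJ)/def2-SVP to B3LYP/6-31G(d)//B3LYP-D3(BJ)/def2-SVP, in electronic energy in the gas phase, raises the barrier, counted from the separated molecules, by 6.7 kcal/mol. On the second arrow, going from B3LYP-D3(BJ)/def2-SVP to B3LYP-D3(BJ)/6-31G(d)//B3LYP-D3(BJ)/def2-SVP, in electronic energy in the gas phase, lowers the barrier, counted from the separated molecules, by 1.3 kcal/mol. On the third arrow, going from B3LYP-D3(BJ)/def2-SVP to B3LYP-D3(BJ)/def2-TZVP//B3LYP-D3(BJ)/def2-SVP, in electronic energy in the gas phase, raises the barrier, counted from the separated molecules, by 1.9 kcal/mol. The fourth arrow belongs to the second functional: going from B3LYP-D3(BJ)/def2-SVP to PBE0-D3(BJ)/def2-SVP//B3LYP-D3(BJ)/def2-SVP, in electronic energy in the gas phase, moves the barrier, counted from the separated molecules, by 0.8 kcal/mol: the two values count as about the same. On the fifth arrow, going from B3LYP-D3(BJ)/def2-SVP to PBE0-D3(BJ)/def2-TZVP//B3LYP-D3(BJ)/def2-SVP, in electronic energy in the gas phase, moves the barrier, counted from the separated molecules, by 0.6 kcal/mol: the two values count as about the same.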